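`N1C(C(=O)N(C1=O)C[N:9](C)C)(c1ccccc1)c1ccccc1.C[CH2:7][Br:5]`

We have two bonds to watch on the board, N9-C7 and C7-Br5, in the reaction `N1C(C(=O)N(C1=O)C[N:9](C)C)(c1ccccc1)c1ccccc1.C[CH2:7][Br:5]>>c1cccc(C2(c3ccccc3)C(=O)N(C(N2)=O)C[N+:9](C)(C)[CH2:7]C)c1.[Br-:5]`. N9-C7 forms and C7-Br5 breaks. In the substrate N9 carries three carbons: two methyl groups and a methylene that links it to a ring nitrogen. In the product N9 carries four carbons and a formal positive charge, and Br5 stands apart as an anion. C7 exchanges Br5 for N9 as its partner, and its methyl group stays attached. The step is a substitution of halide by a tertiary amine.

Several numbers can go under the name of the barrier at one saddle point. Which kind of energy do we quote? From which zero do we count? How far apart do the answers lie? Let us take these one at a time.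

First the footing: counting starts at the isolated molecules, in gas-phase electronic energy, unless noted. The origin of both energies and geometries is OrbMol v2 (a neural network potential). Our step has a barrier of 21.1 kcal/mol, in electronic energy, above the separated molecules. The path was traced from a single initial conformer.

Now we leave the bare electronic energy and go to free energy, with its low modes treated after Grimme. That treatment places each vibration between a spring-like oscillator and a free rotor, and the softer the vibration, the closer it stands to the rotor. The free-energy entry on our board is a barrier of 35.8 kcal/mol, in free energy (low modes after Grimme, 298 K, 1 atm), above the separated molecules. Written as a shift, the barrier from the separate molecules grows by 14.7 kcal/mol once free energy replaces electronic energy.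

Next comes the zero. With two partners, we can count from the molecules apart or from the pair sitting in contact. We write the second choice beside the first. On the second zero our step has a barrier of 28.4 kcal/mol, in electronic energy, above the complex of both partners. Counting from the complex of the two partners instead of the separated molecules puts 7.3 kcal/mol on the electronic barrier. On that zero, in free energy, our step has a barrier of 30.2 kcal/mol, in free energy, above the complex of both partners. The potential imitates ωB97M-V in def2-TZVPD.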